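Student: Looking only at `[H]/N=[C:3](/[N:4]=[CH:6]\N)[N:2](O)[CH3:8]`, how high would you put the barrier for its fragmentation, and what does the saddle point look like?

Let me begin with somebody who had just the drawn structures and nothing else. The forecaster thought at once of a ring of reacting atoms in which a hydrogen is handed from one carbon to another while a bond between heavy atoms gives out. The forecaster reasoned that the reactant is a conjugated system with extra stabilisation from the amino group next to the accepting carbon, and that the fragmentation would destroy this conjugation. The forecaster judged one of the two fragments to be costly in energy. It reasoned further that moving a hydrogen between two carbons should be expensive in itself, and that the accepting carbon should be a weakened acceptor because of its amino neighbour. The lone pair next to the donating carbon was thought to help, though the forecaster expected the hydroxy group and the delocalisation to reduce that help. From these reasons the forecaster concluded that the barrier should stand near the top of what it thought usual for steps of this kind. For the geometry, the forecaster argued that a step costing energy should have a product-like saddle point. It expected the hydrogen to be more than evenly shared toward its new carbon, with its old bond stretched accordingly. The heavy-atom bond should be clearly lengthened, in the forecaster's view, though it guessed a rather restrained value for it. The forecaster concluded that the transition state would be late.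

Before any numbers, read the drawing for yourself. The whole step is `[H]/N=[C:3](/[N:4]=[CH:6]\N)[N:2](O)[CH3:8]>>O[N:2]=[CH2:8].N=[C:3]=[N:4][CH2:6]N`. H8 sits on the methyl carbon C8, which is bonded to N2, and N2 also carries the hydroxy group. N2 is bonded to C3, C3 to N4, and N4 to C6, the carbon that bears the amino group. Between reactant and products, C8-H8 breaks, N2-C3 breaks, and C6-H8 forms. C8-N2 rises to a double bond, C3-N4 rises to a double bond, and C6-N4 drops to a single bond. The reacting atoms form a ring of six atoms at the transition state. The products are `C=NO` and `N=C=NCN`.

The RGD1 data set reports no path followed from this saddle point at a DFT level; it assigned the saddle point to this reaction with a trained classifier. The saddle point and the energies are the set's: electronic energies at B3LYP-D3/TZVP in the gas phase, each side as the set optimised it, each molecule on its own. Ours, at B3LYP-D3(BJ)/def2-SVP on the set's geometries, are the bond orders (Wiberg, IAO basis) and the IAO charges.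

Take the hydrogen's old bond to begin with. The optimised saddle point has C8-H8 measuring 1.31 Å at the transition state. On that stretch: the forecast of 1.45 Å for C8-H8 is 0.14 Å longer than the calculated value and counts as a hit. The hydrogen sits between two carbons, and C8-H8 at the transition state, 1.31 Å, is shorter than C6-H8, 1.44 Å. So the forecaster's guess that the hydrogen would lie nearer its new carbon does not hold.

Next comes the bond between the two fragments. Here the geometry shows N2-C3 measuring 2.16 Å at the transition state. The forecast of 1.95 Å for N2-C3 is 0.21 Å shorter than the calculated value.

Lengths of different kinds of bond are awkward to set side by side, and bond orders serve for that. In these terms, the bond order of N2-C3 at the transition state, 0.29, is smaller than that of C8-H8, 0.53. Expressed as shares of each bond's change between reactant and products: C8-H8 has made 44% of its change in bond order at the transition state, and C6-H8 has made 41% of its change in bond order. For the heavy-atom bond, N2-C3 has made 71% of its change in bond order. The bonds that only change their order can be read there too: the saddle point has C8-N2 with a bond order of 1.38, C3-N4 with a bond order of 1.64 and C6-N4 with a bond order of 1.24.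

What is the look of the saddle point as a whole? One figure speaks to it: on average the three forming and breaking bonds stand at 52% of their change in bond order. As for its place between the two sides, the blind forecast that the transition state would be late does not hold: this is a central transition state.

Now the energies, which I kept for the end on purpose. The products stand at a reaction energy of 28.9 kcal/mol. For the way back, the data set has a 32.5 kcal/mol reverse barrier above the separate products. In the forward direction, which is what you asked about, the calculation finds a barrier above the reactant that comes to 61.4 kcal/mol. Set against this number, the blind forecast of 58.0 kcal/mol for the barrier lies 3.4 kcal/mol under the calculated value.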